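By which path does `C[N:8]1[C:6](=[O:1])[C:9](=O)[CH:3]=[C:4]1c1ccc([N+](=O)[O-])cc1` lose carbon monoxide, where on that path does the transition state lie, and how high is the barrier?

Two bonds have to be broken, N8-C6 and C6-C9, and none has to be made. Both of them end on C6. The reactant is a five-membered ring of N8, C6, C9, C3 and C4. C6 carries O1 as a carbonyl oxygen, C9 carries a second carbonyl oxygen, N8 carries a methyl group, C3 a hydrogen, and C4 a phenyl ring that bears a nitro group. Cutting the two bonds takes C6 and O1 out of the ring as `[C-]#[O+]` and leaves the open chain `C/[N:8]=[C:4](/[CH:3]=[C:9]=O)c1ccc([N+](=O)[O-])cc1`, in which N8 is tied to C4, C4 to C3, C3 to C9, and C9 to its oxygen.

The remaining atoms have to rearrange their bonding in the same step. N8-C4 rises to a double bond, and this makes an imine. C9-C3 rises to a double bond, and with the carbonyl at C9 this makes a ketene. C3-C4 drops to a single bond. C6-O1 is a double bond in the ring and a triple bond in carbon monoxide. The methyl group, the phenyl ring and the nitro group take no part in these changes.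

Three things are open. Where along the stretch in which these bonds change does the transition state lie? Do N8-C6 and C6-C9 change together, or one after the other? How high is the saddle point above the reactant?

To follow the two bonds at C6, a measure of bonding is needed, and by bond order is meant the Wiberg bond order in the IAO basis, by charge the IAO charge. For the energies, barriers are counted from the minimum at the reactant end of the path; unless something else is named they are given in electronic energy, in the gas phase, at B3LYP-D3(BJ)/def2-SVP.

Now go along the path from the reactant end. The place to look is C6, held between N8 on one side and C9 on the other, with O1 on it. 26% into the stretch of the path in which the bonds change, the electronic energy at B3LYP-D3(BJ)/def2-SVP in the gas phase stands at 30.2 kcal/mol above the minimum at the reactant end of the path; N8-C6 is 1.67 Å long (bond order 0.78), C6-C9 is 1.93 Å long (0.62). Next look at the same atoms around C6 at the top of the climb. 56% into that stretch the energy stands at 44.6 kcal/mol; N8-C6 is 2.09 Å long (bond order 0.32), C6-C9 is 2.27 Å long (0.24).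

Where, then, does the transition state lie? The transition state lies at 56% of the stretch of the path in which the bonds change, and judged by how far the bond changes have come, the transition state is late.

Do the two ring bonds at C6 go together, or one after the other? Take each bond on its own. N8-C6 reaches half of its change at 37% of the stretch of the path in which the bonds change, and C6-C9 reaches half of its change at 41% of that stretch. For the whole set of bonds, along the path the bonds change in one stage.

What remains is the height of the saddle point that leads from the ring to the open chain and carbon monoxide. For that height, the calculation gives a barrier in electronic energy above the minimum at the reactant end of the path at B3LYP-D3(BJ)/def2-SVP in the gas phase that comes to 44.6 kcal/mol. Beside it stands a barrier in electronic energy above the minimum at the reactant end of the path at ωB97M-V/def2-TZVP//B3LYP-D3(BJ)/def2-SVP in the gas phase that comes to 42.6 kcal/mol.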